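What the forecaster could see was the drawing of the step, the bonds that change, the level and the medium. What it could not see was any number of the calculation. The step as drawn is `Clc1ccc([N:5]=[N+:6]=[N-:2])cc1.CCC[C:8]#[C:4]C>>CCC[c:8]1[n:5](-c2ccc(Cl)cc2)[n:6][n:2][c:4]1C`.

As drawn, from left to right, this step is a 1,3-dipolar cycloaddition of an azide to an alkyne.

Partner A is `[N-:2]=[N+:6]=[N:5]c1ccc(Cl)cc1`, which bears N2, N5 and N6, and partner B is `C[C:4]#[C:8]CCC`, which bears C4 and C8.

What can be read off the drawing? In partner A, N5 bears the aryl ring with its chloro group, N6 stands in the middle of the nitrogen chain and N2 stands at its end. In partner B, C4 bears a methyl group and C8 a propyl group. Two bonds form, N5-C8 and N2-C4. The product is a five-membered ring.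

How high should the climb be? The forecaster reasoned that nothing in either partner was activated. It thought that the alkyl groups would be weak donors and would leave the frontier-orbital gap alone. It also thought that the chloro group would hardly disturb the azide. The forecaster argued that the reaction would have to rest on the plain overlap of two unperturbed partners. It reasoned that binding two molecules into one cyclic transition state would add a further cost in free energy. The forecaster judged that these two costs would lead to its figure for the barrier.

How long should the forming bonds be at the transition state? The forecaster reasoned that two alkyl groups of similar donor strength would leave both bonds long. It expected N2 to be the more reactive end of the dipole and N2-C4 to be the shorter bond. The forecaster reasoned that N5 would lag, since it carried the aryl ring and stood near the propyl group on C8, and that N5-C8 would be the longer bond.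

Where on the path should the saddle point lie? The forecaster expected ring closure to be strongly exothermic, so it judged that the transition state would be early.

What stands at the top of the path in the calculation? The optimised saddle point has a single imaginary frequency of 366i cm-1. Of the stretching of the two forming bonds in the imaginary mode, N5-C8 makes up 25%, and of the stretching of the two forming bonds in the imaginary mode, N2-C4 makes up 75%.

Now the geometry of that structure. The aryl-bearing nitrogen and its carbon partner stand at an N5-C8 distance of 2.33 Å at the transition state.

The forecast of 2.28 Å for N5-C8 turned out 0.05 Å too short, which counts as a hit.

On the terminal side, the structure has an N2-C4 distance of 2.06 Å.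

The forecast of 2.15 Å for N2-C4 turned out 0.09 Å too long, which counts as a hit.

For scale, the optimised ring has an N5-C8 distance of 1.37 Å at the product end of the path and an N2-C4 distance of 1.37 Å.

How far have the bonds come in electronic terms? Here the charges are IAO charges and the bond orders are of Wiberg's kind, in the IAO basis, at B3LYP-D3(BJ)/def2-SVP. The new bonds show a bond order of 0.23 for N5-C8 at the transition state and a bond order of 0.35 for N2-C4. The bonds inside the partners show a bond order of 2.07 for N6-N2 and a bond order of 2.44 for C8-C4. N5-C8 has covered 19% of the way to its product bond order, and N2-C4 has covered 26% of the way to its product bond order. The two forming bonds have made 23% of their change in bond order on average. The blind forecast that the transition state would be early holds: the saddle point is early.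

What do the frontier orbitals of the separate partners look like? Partner A has the HOMO of partner A at -6.4 eV at B3LYP-D3(BJ)/def2-SVP and the LUMO of partner A at -1.3 eV at B3LYP-D3(BJ)/def2-SVP. Partner B has the HOMO of partner B at -6.7 eV at B3LYP-D3(BJ)/def2-SVP and the LUMO of partner B at 1.3 eV at B3LYP-D3(BJ)/def2-SVP. Set against each other, the gap from the HOMO of partner B to the LUMO of partner A at B3LYP-D3(BJ)/def2-SVP, 5.4 eV, is smaller than the gap from the HOMO of partner A to the LUMO of partner B at B3LYP-D3(BJ)/def2-SVP, 7.7 eV.

And the charge? Partner B has given up 0.11 e of charge at the transition state, and partner A has taken up 0.11 e of charge at the transition state. Atom by atom, the calculation has a charge of -0.26 e on N5 at the reactant end of the path beside a charge of -0.21 e on N5 at the transition state, and a charge of -0.07 e on C8 at the reactant end of the path beside a charge of -0.01 e on C8 at the transition state.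

That leaves the energies. For these, what follows is free energy (low modes after Grimme, 1 M) at ωB97M-V/def2-TZVP on geometries from B3LYP-D3(BJ)/def2-SVP in the gas phase, with each barrier counted from the separated molecules, wherever nothing else is named. The calculation has a reaction energy that comes to -52.7 kcal/mol in free energy (low modes after Grimme, 1 M) between the separate, relaxed molecules of the two sides at ωB97M-V/def2-TZVP//B3LYP-D3(BJ)/def2-SVP in the gas phase for the whole step. As a check on the medium, going from the gas phase to the SMD (solvation model based on density) continuum model of acetonitrile at B3LYP-D3(BJ)/def2-SVP, in electronic energy, raises the barrier, counted from the separated molecules, by 1.2 kcal/mol. In the other continuum, going from the gas phase to the SMD (solvation model based on density) continuum model of toluene at B3LYP-D3(BJ)/def2-SVP, in electronic energy, moves the barrier, counted from the separated molecules, by 0.6 kcal/mol: the two values count as about the same.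

How high is the climb itself? Level after level on the same structures (the saddle point and the minima on both sides, from B3LYP-D3(BJ)/def2-SVP), the barrier in free energy (low modes after Grimme, 1 M) above the separated molecules in the gas phase reads 27.2 kcal/mol at B3LYP-D3(BJ)/def2-SVP, 25.4 kcal/mol at B3LYP-D3(BJ)/6-31G(d), 30.5 kcal/mol at B3LYP-D3(BJ)/def2-TZVP, 31.6 kcal/mol at ωB97X-D/def2-SVP and 33.1 kcal/mol at ωB97M-V/def2-TZVP. The blind forecast of 35.0 kcal/mol for the barrier in free energy (low modes after Grimme, 1 M) above the separated molecules at ωB97M-V/def2-TZVP//B3LYP-D3(BJ)/def2-SVP in the gas phase turned out 1.9 kcal/mol too high, which counts as a hit.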